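`C/[C:8](c1cccc(C#N)c1)=[S+:9]\[O-:4].FC(F)(F)[C:6]#[CH:5]`

On C8 of `C/[C:8](c1cccc(C#N)c1)=[S+:9]\[O-:4]` sit two groups: a methyl group and a phenyl ring that carries a cyano group meta to its point of attachment. As drawn, the phenyl ring stands trans to O4 across the double bond from C8 to S9, and the methyl group stands cis to O4. S9 bears a positive formal charge and O4, bonded to S9 alone, a negative one. The other molecule, `FC(F)(F)[C:6]#[CH:5]`, has a carbon-carbon triple bond between C5 and C6. C5 is the terminal carbon and bears one hydrogen; C6 bears a trifluoromethyl group. The reaction as drawn is `C/[C:8](c1cccc(C#N)c1)=[S+:9]\[O-:4].FC(F)(F)[C:6]#[CH:5]>>C[C@@:8]1(c2cccc(C#N)c2)[S:9][O:4][C:6](C(F)(F)F)=[CH:5]1`. In it, C8-C5 forms, joining the carbon with the methyl and aryl groups to the terminal carbon of the triple bond, and O4-C6 forms, joining the oxygen to the carbon with the trifluoromethyl group. C8-S9 drops to a single bond, and C5-C6 drops to a double bond. The product `C[C@:8]1(c2cccc(C#N)c2)[CH:5]=[C:6](C(F)(F)F)[O:4][S:9]1` is a five-membered ring holding one sulfur, one oxygen and three carbons, and it carries no formal charge. Going round the ring, the sequence of atoms is C8, S9, O4, C6, C5, and back to C8. C8 is now a saturated stereocentre with four different neighbours: the methyl group, the aryl ring, S9 and C5. The cyano group remains on the phenyl ring in its meta position. S9 has two neighbours in the product, C8 and O4. C6 holds the trifluoromethyl group and O4, C5 keeps its hydrogen, and these two carbons make up the one double bond of the ring. As drawn, this reaction is a 1,3-dipolar cycloaddition of a sulfine (a thiocarbonyl oxide) to an alkyne; a card of that class is counted over 43 such reactions that we have computed ourselves, each with a path that joins its two ends; all of them are computed here along the path that bonds the substituted carbon of the alkyne to the oxygen end of the dipole, and vary in the group trans to the oxygen on the thiocarbonyl S-oxide's methyl-bearing carbon and in the group on the triple bond; the card was counted without this reaction, of which the same holds. The level is ωB97M-V/def2-TZVP//B3LYP-D3(BJ)/def2-SVP in the gas phase, the energies are electronic, and a barrier counts from the separated molecules. Eight of ten barriers of the card lie between 18.5 kcal/mol and 23.8 kcal/mol; the median, 21.2 kcal/mol, is the estimate for this reaction. How far such an estimate carries, the members show: left out in turn and given the median of the others, they are missed by 1.7 kcal/mol on the mean; for 60% of them the estimate lies within two kcal/mol. Calculated, this reaction's barrier is 19.7 kcal/mol. That lies inside the span of the card's middle eight tenths. The estimate is 1.5 kcal/mol too high; this miss is about as large as the card's mean error, 1.7 kcal/mol. At the saddle point, C8-C5: between 2.06 Å and 2.26 Å in eight of ten of the card's reactions, 2.12 Å in their median, which is the estimate, 2.25 Å in the calculation, 0.13 Å apart; O4-C6: between 2.08 Å and 2.44 Å in eight of ten of the card's reactions, 2.28 Å in their median, which is the estimate, 2.09 Å in the calculation, 0.19 Å apart. Which of the two forming bonds is the longer, the estimate has wrong: it says O4-C6, the calculation C8-C5. The saddle point is early, judged by how far the bond changes have come.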